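I start with the alkyne `C[C:9]#[C:1]Br`. A methyl group sits on C9 and a bromine on C1, so the two ends of the triple bond carry different groups. Then the ring `c1c[cH:6][n:4][n:8][cH:5]1`, six atoms in all. N4 and N8 are neighbours. C5 is bonded to N8, C6 is bonded to N4, and each of these two carbons carries one hydrogen. On the right stand `C[c:9]1[cH:5]cc[cH:6][c:1]1Br` and `[N:8]#[N:4]`. I read the changes off the drawing. C5-C9 forms. C6-C1 forms. C5-N8 breaks. N4-C6 breaks. In the new benzene ring, C9 with its methyl group and C1 with its bromine are neighbours.

As drawn, from left to right, this step is a Diels-Alder reaction of a triazine or pyridazine with an alkyne in which dinitrogen leaves in the same kinetic step. From the saddle point the path followed at this level leads down to the aromatic ring and dinitrogen and passes the bicyclic adduct's geometry without stopping at a minimum.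

Two things are open. How high is the saddle point? And which number do I call the barrier, once I can quote several kinds of energy?

I fix the convention now: the level here is ωB97M-V/def2-TZVP//B3LYP-D3(BJ)/def2-SVP in the gas phase and the kind of energy electronic energy, save where another is named; a barrier is measured from the separated molecules. The calculation gives a barrier of 30.6 kcal/mol at ωB97M-V/def2-TZVP//B3LYP-D3(BJ)/def2-SVP in the gas phase, in electronic energy, above the separated molecules. That is my starting number. From here I keep the same saddle point and change only the kind of energy.

Zero-point energy comes in next. With it I have a barrier of 31.4 kcal/mol at ωB97M-V/def2-TZVP//B3LYP-D3(BJ)/def2-SVP in the gas phase, in electronic energy with zero-point energy, above the separated molecules.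

The enthalpy of activation is the heat content of the saddle point minus that of the separated reactants, with vibrational and thermal motion included. For this step I get a barrier of 30.7 kcal/mol at ωB97M-V/def2-TZVP//B3LYP-D3(BJ)/def2-SVP in the gas phase, in enthalpy, above the separated molecules. Here the barrier, counted from the separated molecules, moves by 0.1 kcal/mol, which counts as about the same, when enthalpy takes the place of electronic energy at B3LYP-D3(BJ)/def2-SVP in the gas phase.

Now I go to free energy. The harmonic treatment gives a barrier of 43.0 kcal/mol at ωB97M-V/def2-TZVP//B3LYP-D3(BJ)/def2-SVP in the gas phase, in free energy (harmonic, 1 atm), above the separated molecules. Here the barrier, counted from the separated molecules, rises by 12.4 kcal/mol when free energy (harmonic, 1 atm) takes the place of electronic energy at B3LYP-D3(BJ)/def2-SVP in the gas phase.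

I turn to the low modes. The treatment after Grimme gives a barrier of 43.2 kcal/mol at ωB97M-V/def2-TZVP//B3LYP-D3(BJ)/def2-SVP in the gas phase, in free energy (low modes after Grimme, 1 atm), above the separated molecules.

The standard state is the last thing I change. The harmonic route now gives a barrier of 41.1 kcal/mol at ωB97M-V/def2-TZVP//B3LYP-D3(BJ)/def2-SVP in the gas phase, in free energy (harmonic, 1 M), above the separated molecules. The route with Grimme's low modes gives a barrier of 41.3 kcal/mol at ωB97M-V/def2-TZVP//B3LYP-D3(BJ)/def2-SVP in the gas phase, in free energy (low modes after Grimme, 1 M), above the separated molecules.

Where does the step lead?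

The step has a reaction energy of -102.6 kcal/mol at ωB97M-V/def2-TZVP//B3LYP-D3(BJ)/def2-SVP in the gas phase, in electronic energy, between the minima at the two ends of the path.

It also shows a reaction energy of -98.3 kcal/mol at B3LYP-D3(BJ)/def2-SVP in the gas phase, in electronic energy, between the minima at the two ends of the path.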